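Let us begin at the reactant end of the path, where you have the two partners in front of you exactly as drawn. Here is the whole step, with the reacting atoms labelled: `CC(C)(c1cccc(Cl)c1)[C:9]#[CH:5].C[S:7][OH:8]>>CC(C)(c1cccc(Cl)c1)[C:9](=[CH2:5])[S@@:7](C)=[O:8]`. The step drawn here, read from left to right, is a syn addition of a sulfenic acid to an alkyne over five centres, giving the vinyl sulfoxide.

Take the left-hand molecule on the reactant side. C5 and C9 are joined by a triple bond. C5 is the terminal carbon and carries one hydrogen of its own. C9 carries a quaternary carbon, and that carbon bears two methyl groups and a benzene ring with a chlorine atom in the meta position. Now take the right-hand molecule: S7 carries a methyl group and O8, and O8 carries H8.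

Compare the other side of the arrow. The former H8 is now bonded to C5, and C5 is a methylene end with two hydrogens. S7 is bonded to C9, keeps its methyl group and has a double bond to O8. C5 and C9 are joined by a double bond.

Count with me what the drawing demands. Two bonds form, C5-H8 and C9-S7, and one breaks, O8-H8. H8 therefore moves from O8 to C5 in the same step, and S7 ends up on C9, the inner carbon of the alkyne.

The drawing gives you the atoms and the bonds; the energies and the course of the path have to come from the calculation. Barriers are counted from the complex of the two partners; unless something else is named they are given in electronic energy, in the gas phase, at B3LYP-D3(BJ)/def2-SVP. Charges are IAO charges and bond orders are Wiberg bond orders in the IAO basis.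

Keep your eye on H8 and S7: in the calculation, 26% of the way along the stretch of the path in which the bonds change the electronic energy at B3LYP-D3(BJ)/def2-SVP in the gas phase lies 9.6 kcal/mol above the complex of the two partners; C5-H8 measures 1.78 Å (bond order 0.11), C9-S7 measures 2.64 Å (0.13), O8-H8 measures 1.00 Å (0.75).

Where does the transition state lie? The transition state comes at 55% of the stretch of the path in which the bonds change.

How high is that saddle point? The calculation finds a barrier of 14.9 kcal/mol in electronic energy above the complex of the two partners at B3LYP-D3(BJ)/def2-SVP in the gas phase. Beside it stands a barrier of 18.1 kcal/mol in electronic energy above the complex of the two partners at ωB97M-V/def2-TZVP//B3LYP-D3(BJ)/def2-SVP in the gas phase.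

How far have the forming and breaking bonds come at that saddle point? At the transition state the three forming and breaking bonds stand, on average, at 41% of their change in bond order; under 40% counts as early and over 60% as late, so it is central; the per cent of the stretch measures something else, the place on the way.

What about the two bonds to H8: do O8-H8 and C5-H8 change together or one after the other? Along the path O8-H8 and C5-H8 change together.

Is one of these two further along at the transition state? O8-H8 and C5-H8 are about equally far along at the transition state.

For the path as a whole, along the path the bonds change in one stage.

Look again at H8 and S7: in the calculation, 95% of the way along the stretch of the path in which the bonds change the electronic energy at B3LYP-D3(BJ)/def2-SVP in the gas phase lies 8.1 kcal/mol below the complex of the two partners; C5-H8 measures 1.10 Å (bond order 0.88), C9-S7 measures 2.06 Å (0.74), O8-H8 measures 1.92 Å (0.06).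

The path goes on beyond the point at 95% of that stretch: the energy there is still 7.8 kcal/mol above the minimum at the product end of the path. The calculation gives a reaction energy in electronic energy between the minima at the two ends of the path at B3LYP-D3(BJ)/def2-SVP in the gas phase that comes to -15.9 kcal/mol.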